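`CC[S+:2]([CH2:8][CH3:6])[CH-:3]C#N>>[CH2:6]=[CH2:8].CC[S:2][CH2:3]C#N`

`CC[S+:2]([CH2:8][CH3:6])[CH-:3]C(C)(C)C>>[CH2:6]=[CH2:8].CC[S:2][CH2:3]C(C)(C)C`

One class holds both reactions shown: taken from left to right as drawn, either one is an alpha',beta elimination of a free sulfonium ylide over five centres, the ylide carbon taking the beta hydrogen, giving an alkene and a sulfide.

The single change between the two structures is the group on C3: the cyano member carries a cyano group there, the tert-butyl member a tert-butyl group. On the left-hand side of each reaction stands one molecule, a sulfonium ylide. S2 bears a positive formal charge and three carbons: one of an unlabelled ethyl group, C8 of the ethyl group made of C8 and C6, and C3, which bears the negative formal charge. H6 is on C6. On the right-hand side stand two neutral molecules: an alkene made of C6 and C8, and a sulfide in which S2 has two carbon neighbours, the unlabelled ethyl group and C3. The right-hand side has one new bond, H6-C3, and C6-C8, a single bond on the left, is a double bond on the right. H6-C6 and C8-S2 are gone. The changed group is bonded directly to C3, an atom whose bonds change, on both sides: in the ylide it stands on the carbon with the negative formal charge, and in the sulfide on the carbon that carries the former H6.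

Either member's reaction energy is a difference between the separate, relaxed molecules of the two sides: right-hand side less left-hand side; which member has the lower, that is the more negative, reaction energy is said only for differences above 1.0 kcal/mol; only the kind of energy changes; level and medium stay B3LYP-D3(BJ)/def2-SVP and the gas phase; neither kind of energy has structures of its own: structures and harmonic frequencies are those of B3LYP-D3(BJ)/def2-SVP; free energy is meant at 298.15 K, with each molecule as an ideal gas at 1 atm; both reactions split one molecule into two; the entropy gained with the new free motion enters only the free energy, with a minus sign.

The reaction energies in electronic energy are -8.7 kcal/mol (the cyano member) and -29.6 kcal/mol (the tert-butyl member); the two differ by 20.9 kcal/mol, with the tert-butyl member the lower.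

For the reaction energy in free energy the calculation returns -21.3 kcal/mol for the cyano member and -40.6 kcal/mol for the tert-butyl member; the difference comes to 19.3 kcal/mol, and the lower value belongs to the tert-butyl member.

The tert-butyl member's reaction energy less the cyano member's equals the energy of an exchange on paper, in which the tert-butyl member's reaction runs forwards and the cyano member's backwards.

The step from electronic energy to free energy changes the reaction energy of the cyano member by -12.6 kcal/mol and that of the tert-butyl member by -11.0 kcal/mol; the difference between the two changes by 1.6 kcal/mol, from -20.9 kcal/mol to -19.3 kcal/mol.

For this class the count runs over 45 pairs, which draw on 38 reactions: this change of the kind of energy shifts a reaction energy by 13.4 kcal/mol and the difference within a pair by 0.4 kcal/mol, median sizes; in eight pairs out of ten the difference changes by at most 0.9 kcal/mol; ranking is possible in electronic energy for 33 pairs: in free energy the ranking comes out the same in 31, opposite in none, too close to call in 2; this pair is one of the pairs counted for the class.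

For one more pair from the class, the difference in free energy can be put equal to the one in electronic energy, a rule that is off by 0.9 kcal/mol or less eight times out of ten; in 31 of the 33 ranked pairs the lower member stays the same; one reaction energy alone shifts by 13.4 kcal/mol in the median, at least double the 0.4 kcal/mol of a difference; what is measured is the change of the kind of energy, not the error of the harmonic treatment.

The rule, applied to this pair, misses by 1.6 kcal/mol, outside the 0.9 kcal/mol allowed; and the tert-butyl member keeps the lower reaction energy from electronic energy to free energy.

How often such an estimate holds was counted on some computed cases of the class; for further cases it may hold less often.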